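Which bonds change in the step `C[C:7](C)=[S+:1][O-:6].C[C:5]#[C:8]C=O>>C[C:7]1(C)[S:1][O:6][C:8](C=O)=[C:5]1C`, and how high is its barrier?

The ring of atoms in which the bonds change is made up of C7, S1, O6, C8 and C5: at the saddle point these reacting atoms form a ring of five atoms. Three of them come from `C[C:7](C)=[S+:1][O-:6]`: C7 carries two methyl groups and is double-bonded to S1, and S1 is singly bonded to O6. As drawn, S1 bears the positive formal charge and O6 the negative one. The other two come from `C[C:5]#[C:8]C=O`: C5 and C8 are the ends of a carbon-carbon triple bond, with a methyl group on C5 and an aldehyde group on C8. The ends of the three-atom unit are C7 and O6, and the labels pair C7 with C5 and O6 with C8. The methyl-bearing alkyne carbon thus ends up on the dimethyl carbon, and the aldehyde-bearing alkyne carbon on the oxygen.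

Two bonds form: C7-C5 and O6-C8. No bond breaks as drawn. C7-S1 drops to a single bond, and C5-C8 drops to a double bond. S1-O6 is drawn as a single bond on both sides of the arrow. The product `C[C:5]1=[C:8](C=O)[O:6][S:1][C:7]1(C)C` is drawn neutral, with both formal charges gone. Its ring has five members, in the drawn sequence C7, S1, O6, C8, C5, and holds one carbon-carbon double bond, between C8 and C5. C7 has four single bonds, to its two methyl groups, to S1 and to C5. The aldehyde group stays on C8, outside the ring, and the methyl group stays on C5. Two partners become one ring in this one step, a cycloaddition.

Energies are electronic, at B3LYP-D3(BJ)/def2-SVP; the barrier is counted from the complex of the two partners; each number in a solvent rests on single points at the gas-phase geometries and is set against the gas phase; 0.5 kcal/mol or less counts as about the same. The calculation gives this step a barrier of 20.6 kcal/mol in the gas phase. The conductor-like model raises the barrier by 2.1 kcal/mol in acetonitrile and raises it by 1.1 kcal/mol in toluene. SMD raises the barrier by 2.0 kcal/mol in acetonitrile and raises it by 1.1 kcal/mol in toluene. For each solvent the two continuum models, the conductor-like one and SMD, give barriers within 0.5 kcal/mol of each other. The charges are IAO charges. The labelled atoms are S1 and its neighbours C7 and O6 in one partner and the alkyne carbons C5 and C8 in the other; at them C7-C5 and O6-C8 form, C7-S1 drops to a single bond and C5-C8 drops to a double bond. At the transition state the labelled atoms bear 0.42 e less charge, signs aside, than at the reactant end of the path. Of every 100 steps computed alike whose labelled atoms bear over 0.10 e less charge, signs aside, at the transition state, acetonitrile in the conductor-like model lowers the barrier in 31, leaves it about the same in 35 and raises it in 34: this step is one of the 34 with the higher barrier; in SMD acetonitrile raises this step's barrier. Oxidised sulfur needs a larger basis than def2-SVP. With the geometries unchanged, a better level, ωB97M-V/def2-TZVP, gives this step a gas-phase barrier of 28.0 kcal/mol.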